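`c1coc(C[C:3]#[CH:5])n1.C[S:4][OH:6]`

Study notes, this step. On the alkyne side, C5 is the terminal carbon and still carries its own hydrogen. C3 is the inner alkyne carbon, and it carries a methylene group. That methylene group joins the alkyne to a carbon of the ring, the one between the ring oxygen and the ring nitrogen. The ring has five atoms, with one oxygen and one nitrogen in it. On the other partner, S4 carries a methyl group and O6, and O6 carries H6. The methyl group stays on S4 on both sides of the drawing.

Written out, the step is `c1coc(C[C:3]#[CH:5])n1.C[S:4][OH:6]>>C[S@:4](/[CH:5]=[CH:3]/Cc1ncco1)=[O:6]`. The step drawn here, read from left to right, is a syn addition of a sulfenic acid to an alkyne over five centres, giving the vinyl sulfoxide.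

Reading the two sides against each other: C3-H6 forms and C5-S4 forms, while O6-H6 breaks. So H6 leaves O6 and lands on C3, and S4 ends up on C5, the terminal carbon. On the product side, C5 carries S4 and its own hydrogen, and C3 carries the former H6 and the methylene group. O6 stays on S4 and is drawn double-bonded there, and C3-C5 drops from a triple to a double bond.

Conventions for these notes: energies are given in electronic energy at B3LYP-D3(BJ)/def2-SVP in the gas phase and a barrier is counted from the complex of the two partners, unless something else is named. Charges are IAO charges and bond orders are Wiberg bond orders in the IAO basis.

Now the path, read from the reactant end. Take the two distances at H6, to C3 and to O6, and the distance from S4 to C5. 24% into the stretch of the path in which the bonds change, the electronic energy at B3LYP-D3(BJ)/def2-SVP in the gas phase stands at 18.6 kcal/mol above the complex of the two partners; C3-H6 is 1.73 Å long (bond order 0.14), C5-S4 is 2.47 Å long (0.24), O6-H6 is 1.02 Å long (0.72).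

Where does the transition state lie on that stretch? The transition state comes at 40% of the stretch of the path in which the bonds change.

How high is the barrier? The calculation has a barrier of 21.2 kcal/mol in electronic energy above the complex of the two partners at B3LYP-D3(BJ)/def2-SVP in the gas phase. Beside it stands a barrier of 23.6 kcal/mol in electronic energy above the complex of the two partners at ωB97M-V/def2-TZVP//B3LYP-D3(BJ)/def2-SVP in the gas phase.

How do the three bonds stand on average at that saddle point? At the transition state the three forming and breaking bonds stand, on average, at 38% of their change in bond order; under 40% counts as early and over 60% as late, so it is early; the per cent of the stretch measures something else, the place on the way.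

Of C5-S4 and O6-H6, which has come further at the transition state? At the transition state, C5-S4 is further along than O6-H6.

The path runs in one stage.

Now look once more at C3-H6, C5-S4 and O6-H6. 77% into the stretch of the path in which the bonds change, the electronic energy at B3LYP-D3(BJ)/def2-SVP in the gas phase stands at 0.0 kcal/mol above the complex of the two partners; C3-H6 is 1.11 Å long (bond order 0.82), C5-S4 is 2.02 Å long (0.75), O6-H6 is 1.75 Å long (0.09). At 77% of that stretch the path is not yet at its end: the energy there lies 14.0 kcal/mol above the minimum at the product end of the path. The step has a reaction energy that comes to -14.0 kcal/mol in electronic energy between the minima at the two ends of the path at B3LYP-D3(BJ)/def2-SVP in the gas phase. The def2-SVP basis is too small for the bonds of oxidised sulfur. With the geometries unchanged, a better level, ωB97M-V/def2-TZVP, gives this step a reaction energy of -22.8 kcal/mol.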